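Student: Can you take me through `Br[C:2]#[N+:4][O-:3].COC[C:1](C)=[CH2:7]>>COC[C@:1]1(C)[O:3][N:4]=[C:2](Br)[CH2:7]1`, from the structures to the energies?

Tutor: Two new bonds have to be made, C2-C7 and O3-C1, and no bond has to be broken outright: C7-C1 drops to a single bond, and C2-N4, drawn triple on the left, is drawn double on the right. Now place these atoms on the two molecules. In `[O-:3][N+:4]#[C:2]Br`, C2 carries the bromine and is joined to N4, and N4 is joined to O3. N4 has a formal positive charge and O3 a formal negative one. In `[CH2:7]=[C:1](C)COC`, C7 is the methylene end of the alkene, and C1 is the other alkene carbon, which carries a methyl group and a methoxymethyl group. So the new bond C2-C7 links the bromine-bearing carbon to the methylene end, and the new bond O3-C1 links the oxygen to the substituted carbon. The ring of `COC[C@@:1]1(C)[CH2:7][C:2](Br)=[N:4][O:3]1` has five atoms. Its atoms are C1, O3, N4, C2 and C7; O3 stays bonded to N4, the bromine stays on C2, and the formal charges are gone.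

As drawn, from left to right, this step is a 1,3-dipolar cycloaddition of a nitrile oxide to an alkene.

The drawing leaves some things open: where the transition state lies on the way from one side to the other, how high it stands, and how far the new bonds have come further on. We need our terms in place to answer these. The setting, unless another is named: electronic energy, B3LYP-D3(BJ)/def2-SVP, the gas phase, with a barrier measured from the complex of the two partners. As for the bonds, bond orders are Wiberg bond orders in the IAO basis. The path runs in one stage.

Where does the transition state lie? The transition state is reached at 25% of the stretch of the path in which the bonds change. Judged by how far the bond changes have come at the transition state, 21% on average (under 40% early, over 60% late), the transition state is early; the per cent of the stretch says where it lies on the way, which is another measure.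

And how high does it stand? The calculation gives a 10.4 kcal/mol barrier at B3LYP-D3(BJ)/def2-SVP in the gas phase, in electronic energy, above the complex of the two partners. Right beside it stands a 13.4 kcal/mol barrier at ωB97M-V/def2-TZVP//B3LYP-D3(BJ)/def2-SVP in the gas phase, in electronic energy, above the complex of the two partners.

How far have C2-C7 and O3-C1 come further along the stretch? The point at 51% of the stretch of the path in which the bonds change has an electronic energy at B3LYP-D3(BJ)/def2-SVP in the gas phase of 1.6 kcal/mol above the complex of the two partners, with 1.91 Å for C2-C7 (bond order 0.66), 2.24 Å for O3-C1 (0.40). Staying with C2-C7 and O3-C1, the point at 98% of that stretch has an energy of -36.3 kcal/mol, with 1.54 Å for C2-C7 (bond order 0.99), 1.65 Å for O3-C1 (0.80). The point at 98% of that stretch is not the path's end: its energy stands 10.1 kcal/mol above the minimum at the product end of the path. The step has a -46.4 kcal/mol reaction energy at B3LYP-D3(BJ)/def2-SVP in the gas phase, in electronic energy, between the minima at the two ends of the path. This step's reaction energy is better taken from ωB97M-V/def2-TZVP, which on the same geometries gives -55.5 kcal/mol.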